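`C[N:3]=[N+:7]=[N-:5].C[C:9]#[C:2]c1c(F)c(F)c(F)c(F)c1F`

The ring in which the bonds change has five atoms at the saddle point, namely N3, N7, N5, C2 and C9, and they are read off the reaction as drawn: `C[N:3]=[N+:7]=[N-:5].C[C:9]#[C:2]c1c(F)c(F)c(F)c(F)c1F>>C[n:3]1[n:7][n:5][c:2](-c2c(F)c(F)c(F)c(F)c2F)[c:9]1C`.

The step drawn here, read from left to right, is a 1,3-dipolar cycloaddition of an azide to an alkyne.

What do the structures show? N3 carries the methyl group of the azide, and N5 is its terminal nitrogen. C9 carries the methyl group of the alkyne, and C2 carries the pentafluorophenyl ring. N3-C9 forms and N5-C2 forms. These two new bonds close the five-membered ring of the product.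

The saddle point and the minima on both sides were optimised at B3LYP-D3(BJ)/def2-SVP. Every other level here is a single point on those structures. Two questions are open for each level: how high is the barrier, and what is the reaction energy? A third is open for each level beyond the geometry's own: what shift does it bring?

The level is B3LYP-D3(BJ)/def2-SVP in the gas phase, the energies are given in electronic energy and a barrier is counted from the complex of the two partners, unless something else is named.

Start with the geometry's own level. Here the step has a 22.5 kcal/mol barrier in electronic energy above the complex of the two partners at B3LYP-D3(BJ)/def2-SVP in the gas phase. The path ends with a -65.9 kcal/mol reaction energy in electronic energy between the minima at the two ends of the path at B3LYP-D3(BJ)/def2-SVP in the gas phase.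

The next two levels differ from the geometry's level in the basis set alone. What does B3LYP-D3(BJ)/6-31G(d) make of these structures? The step now has a 22.0 kcal/mol barrier in electronic energy above the complex of the two partners at B3LYP-D3(BJ)/6-31G(d)//B3LYP-D3(BJ)/def2-SVP in the gas phase. The path ends with a -66.9 kcal/mol reaction energy in electronic energy between the minima at the two ends of the path at B3LYP-D3(BJ)/6-31G(d)//B3LYP-D3(BJ)/def2-SVP in the gas phase. And the shift? From B3LYP-D3(BJ)/def2-SVP to B3LYP-D3(BJ)/6-31G(d)//B3LYP-D3(BJ)/def2-SVP the barrier, counted from the complex of the two partners, moves by 0.5 kcal/mol: the two values count as about the same; both barriers are in electronic energy in the gas phase.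

What about B3LYP-D3(BJ)/def2-TZVP, the other basis set of this pair? On these structures the step has a 24.1 kcal/mol barrier in electronic energy above the complex of the two partners at B3LYP-D3(BJ)/def2-TZVP//B3LYP-D3(BJ)/def2-SVP in the gas phase. The path ends with a -59.7 kcal/mol reaction energy in electronic energy between the minima at the two ends of the path at B3LYP-D3(BJ)/def2-TZVP//B3LYP-D3(BJ)/def2-SVP in the gas phase. For the shift, from B3LYP-D3(BJ)/def2-SVP to B3LYP-D3(BJ)/def2-TZVP//B3LYP-D3(BJ)/def2-SVP the barrier, counted from the complex of the two partners, rises by 1.6 kcal/mol; both barriers are in electronic energy in the gas phase.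

The remaining two levels leave out the dispersion term. Take B3LYP/def2-SVP next, which keeps the basis set of the geometry's level. The step has a 23.6 kcal/mol barrier in electronic energy above the complex of the two partners at B3LYP/def2-SVP//B3LYP-D3(BJ)/def2-SVP in the gas phase. The path ends with a -64.0 kcal/mol reaction energy in electronic energy between the minima at the two ends of the path at B3LYP/def2-SVP//B3LYP-D3(BJ)/def2-SVP in the gas phase. As for the shift, from B3LYP-D3(BJ)/def2-SVP to B3LYP/def2-SVP//B3LYP-D3(BJ)/def2-SVP the barrier, counted from the complex of the two partners, rises by 1.1 kcal/mol; both barriers are in electronic energy in the gas phase.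

That leaves B3LYP/6-31G(d), and the same three questions. The step has a 23.1 kcal/mol barrier in electronic energy above the complex of the two partners at B3LYP/6-31G(d)//B3LYP-D3(BJ)/def2-SVP in the gas phase. The path ends with a -65.0 kcal/mol reaction energy in electronic energy between the minima at the two ends of the path at B3LYP/6-31G(d)//B3LYP-D3(BJ)/def2-SVP in the gas phase. The last shift to ask about is this one: from B3LYP-D3(BJ)/def2-SVP to B3LYP/6-31G(d)//B3LYP-D3(BJ)/def2-SVP the barrier, counted from the complex of the two partners, moves by 0.6 kcal/mol: the two values count as about the same; both barriers are in electronic energy in the gas phase.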